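Each of the reacting ring carbons of the triazine `c1n[cH:8][n:1][n:4][cH:5]1`, C5 and C8, bears one hydrogen. C5 stands next to N4 and to an unlabelled ring carbon that also bears hydrogen, while C8 stands between N1 and the third ring nitrogen. N1 and N4 are neighbours in the ring. In the alkyne `FC(F)(F)c1cccc(C[C:2]#[CH:3])c1`, C3 is the terminal carbon and bears hydrogen. C2 bears a methylene group, and that methylene links the triple bond to a benzene ring with a trifluoromethyl group in the meta position. The step as drawn is `c1n[cH:8][n:1][n:4][cH:5]1.FC(F)(F)c1cccc(C[C:2]#[CH:3])c1>>FC(F)(F)c1cccc(C[c:2]2[cH:8]nc[cH:5][cH:3]2)c1.[N:4]#[N:1]`.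

The step drawn here, read from left to right, is a Diels-Alder reaction of a triazine or pyridazine with an alkyne in which dinitrogen leaves in the same kinetic step. From the saddle point the path followed at this level leads down to the aromatic ring and dinitrogen and passes the bicyclic adduct's geometry without stopping at a minimum.

Two new carbon-carbon bonds are drawn between the partners: C5-C3 forms between the ring carbon next to N4 and the terminal alkyne carbon, and C8-C2 forms between the ring carbon next to N1 and the substituted alkyne carbon. Two ring bonds break: C5-N4 is lost, and N1-C8 is lost. N4 and N1 leave as dinitrogen `N#N`. The product `FC(F)(F)c1cccc(C[c:2]2[cH:8]nc[cH:5][cH:3]2)c1` is a pyridine, a new six-membered ring with a single nitrogen. C3 and C2, the former alkyne carbons, are now neighbours in this ring: C3 bears hydrogen and C2 bears the methylene group, with C8 between C2 and the ring nitrogen.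

Gas phase, electronic energies, barriers from the separated molecules; the geometries come from B3LYP-D3(BJ)/def2-SVP. This step's barrier reads 18.5 kcal/mol at B3LYP-D3(BJ)/def2-SVP and 21.8 kcal/mol at B3LYP-D3(BJ)/def2-TZVP, a move by +3.3 kcal/mol. The class's own record, 296 steps computed alike: a median move of +3.5 kcal/mol, eight of ten from +2.7 kcal/mol to +5.0 kcal/mol: this step lies inside that span. Take what B3LYP-D3(BJ)/def2-SVP gives for the barrier of a next step computed alike, add the class's median, and the result estimates the B3LYP-D3(BJ)/def2-TZVP barrier within an allowance of 1.5 kcal/mol: it held in eight of ten or more of these steps. Left as they are, this step's two barriers are 3.3 kcal/mol apart; the sum comes to 22.0 kcal/mol with the median, 0.2 kcal/mol away: within the allowance. The 296 steps counted include this step.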